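`c1coc([C@H:7]([F:9])[CH2:6][SiH3:4])n1`

Reading the drawing first: C7 carries the fluorine F9 and an oxazole ring, joined through the ring carbon between oxygen and nitrogen, and its neighbour C6 is a methylene carbon bearing the silyl group at Si4. The step as drawn is `c1coc([C@H:7]([F:9])[CH2:6][SiH3:4])n1>>[F:9][SiH3:4].c1coc([CH:7]=[CH2:6])n1`. The step drawn here, read from left to right, is a four-centre beta-elimination of a 2-substituted ethylsilane. Si4-F9 forms, Si4-C6 breaks, C7-F9 breaks, and C6-C7 rises to a double bond.

The forecaster reasoned that silicon could expand its coordination and let fluorine arrive before the carbon-silicon bond had gone. It pictured C7 turning partly cationic, and it expected the silicon and the oxazole ring to ease that charge. It judged that the cyclic four-centre transition state would still exact a cost. The forecaster argued that a very strong silicon-fluorine bond and a carbon-carbon pi bond conjugated with the ring would outweigh the two bonds lost. It concluded that the exchange should be clearly downhill.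

How high is the saddle point? To fix the terms, what follows is electronic energy at ωB97M-V/def2-TZVP on geometries from B3LYP-D3(BJ)/def2-SVP in the gas phase wherever nothing else is named, with each barrier counted from the reactant at its lowest located minimum. The calculation finds a barrier of 30.8 kcal/mol in electronic energy above the reactant at its lowest located minimum at ωB97M-V/def2-TZVP//B3LYP-D3(BJ)/def2-SVP in the gas phase. The blind forecast of 35.0 kcal/mol for the barrier in electronic energy above the reactant at its lowest located minimum at ωB97M-V/def2-TZVP//B3LYP-D3(BJ)/def2-SVP in the gas phase was 4.2 kcal/mol too high.

That is one number among several for the same saddle point, so I go through the kinds of energy in turn. First on the ladder comes a barrier of 29.3 kcal/mol in electronic energy with zero-point energy above the reactant at its lowest located minimum at ωB97M-V/def2-TZVP//B3LYP-D3(BJ)/def2-SVP in the gas phase. Enthalpy brings a barrier of 29.1 kcal/mol in enthalpy above the reactant at its lowest located minimum at ωB97M-V/def2-TZVP//B3LYP-D3(BJ)/def2-SVP in the gas phase. The free energy then stands as a barrier of 29.8 kcal/mol in free energy (harmonic, 1 atm) above the reactant at its lowest located minimum at ωB97M-V/def2-TZVP//B3LYP-D3(BJ)/def2-SVP in the gas phase.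

The treatment of low modes after Grimme places each vibration's entropy between that of a harmonic oscillator and that of a free rotor, closer to the rotor the softer the vibration, while zero-point energy and enthalpy stay harmonic. With that treatment the calculation has a barrier of 29.6 kcal/mol in free energy (low modes after Grimme, 1 atm) above the reactant at its lowest located minimum at ωB97M-V/def2-TZVP//B3LYP-D3(BJ)/def2-SVP in the gas phase.

Now the standard state. The harmonic route gives a barrier of 29.8 kcal/mol in free energy (harmonic, 1 M) above the reactant at its lowest located minimum at ωB97M-V/def2-TZVP//B3LYP-D3(BJ)/def2-SVP in the gas phase. The Grimme route gives a barrier of 29.6 kcal/mol in free energy (low modes after Grimme, 1 M) above the reactant at its lowest located minimum at ωB97M-V/def2-TZVP//B3LYP-D3(BJ)/def2-SVP in the gas phase.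

Next, the zero of the count. The minimum at the reactant end of the path is a starting point of its own. Counted from there, the electronic climb is a barrier of 30.8 kcal/mol in electronic energy above the minimum at the reactant end of the path at ωB97M-V/def2-TZVP//B3LYP-D3(BJ)/def2-SVP in the gas phase.

Last, where the step leads. The path ends with a -21.2 kcal/mol reaction energy in electronic energy between the minima at the two ends of the path at ωB97M-V/def2-TZVP//B3LYP-D3(BJ)/def2-SVP in the gas phase. The geometry level has a -18.9 kcal/mol reaction energy in electronic energy between the minima at the two ends of the path at B3LYP-D3(BJ)/def2-SVP in the gas phase. Separation brings a -17.5 kcal/mol reaction energy in electronic energy between the separate, relaxed molecules of the two sides at ωB97M-V/def2-TZVP//B3LYP-D3(BJ)/def2-SVP in the gas phase. The blind forecast of -30.0 kcal/mol for the reaction energy in electronic energy between the separate, relaxed molecules of the two sides at ωB97M-V/def2-TZVP//B3LYP-D3(BJ)/def2-SVP in the gas phase was 12.5 kcal/mol too low.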